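`C[Si](C)(C)[C:10](=[CH2:1])/[CH:4]=[CH:7]\[CH:9]=[CH:6]/[CH3:11]`

Which groups sit on or next to the reacting atoms? A trimethylsilyl group stands on C10, next to the methylene end C1, and the other end of the chain is a methyl group, whose carbon C11 carries H11 among its three hydrogens: `C[Si](C)(C)[C:10](=[CH2:1])/[CH:4]=[CH:7]\[CH:9]=[CH:6]/[CH3:11]>>C[Si](C)(C)/[C:10]([CH3:1])=[CH:4]/[CH:7]=[CH:9]\[CH:6]=[CH2:11]`. The step drawn here, read from left to right, is a [1,7]-sigmatropic hydrogen shift.

What is the reactant? It is an open chain of seven carbons with three conjugated double bonds and no ring. From C1 the chain runs through C10, C4, C7, C9 and C6 to C11. Double bonds join C1 to C10, C4 to C7, and C9 to C6, while C4-C10, C7-C9 and C6-C11 are drawn single. C4, C7, C9 and C6 each bear one hydrogen, and C10 bears the silicon atom with its three methyl groups.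

Which bonds to hydrogen change? One bond breaks and one forms, both to the same hydrogen: H11-C11 breaks, and H11-C1 forms.

What becomes of the carbon chain? All six of its links change their order, and the chain stays whole. C11-C6 rises to a double bond, C9-C7 rises to a double bond, and C4-C10 rises to a double bond. C6-C9 drops to a single bond, C7-C4 drops to a single bond, and C10-C1 drops to a single bond.

What is new in the product? C1 is now a methyl group, and C10 bears it beside the trimethylsilyl group. C11 is now a methylene end with two hydrogens.

Geometries from B3LYP-D3(BJ)/def2-SVP; on them electronic energies in the gas phase, barriers from the reactant at its lowest located minimum. From M06-2X/def2-TZVP to ωB97M-V/def2-TZVP this step's barrier goes from 25.0 kcal/mol to 26.8 kcal/mol: by +1.8 kcal/mol. The 151 steps of its class computed alike show +1.4 kcal/mol in the median for that change, eight of ten between +1.0 kcal/mol and +1.9 kcal/mol: this step lies inside that span. The barrier at M06-2X/def2-TZVP with the class's median added came within 0.5 kcal/mol of the barrier at ωB97M-V/def2-TZVP in eight of ten or more of these steps: allow for as much on a next step of the class. On this step itself 25.0 kcal/mol with the median added gives 26.4 kcal/mol, 0.4 kcal/mol from the 26.8 kcal/mol at ωB97M-V/def2-TZVP: within that allowance.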